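How high is the barrier when this three-atom chain closes onto the carbon-carbon double bond beside the ester group, and how far does that barrier differ from one calculation to another?

Start with the ring of atoms in which the bonds change, and read it from the reaction as drawn: `[CH:1]#[N+:2][NH-:5].COC[C:6](C(=O)OC)=[CH2:9]>>COC[C@:6]1(C(=O)OC)[NH:5][N:2]=[CH:1][CH2:9]1`. At the saddle point the reacting atoms C1, N2, N5, C6 and C9 form a ring of five atoms. Three of them come from the small partner on the left. There C1 carries one hydrogen and is triply bonded to N2, and N2 is singly bonded to N5, which also carries one hydrogen. As drawn, N2 bears a formal positive charge and N5 a formal negative charge, so the chain is neutral overall.

The second molecule brings the other two ring atoms. C6 and C9 are joined by a double bond. C9 is a methylene end, and C6 carries two groups, a methyl ester group and a methoxymethyl group.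

Now ask what has to happen for two molecules to become one. The ends of the chain are C1 and N5, and the ends of the double bond are C9 and C6, so each end of the chain must meet one end of the double bond. The drawn product tells which pairing is taken: C1 joins the methylene end C9, and N5 joins the substituted carbon C6.

Count the atoms of the product: C6, N5, N2, C1 and C9 make a five-membered ring, and it bears no formal charges. N5 keeps its hydrogen, and so does C1. C6 is now bonded to four different partners: N5, C9, the ester group and the methoxymethyl group.

No structure was relaxed in a solvent: each number there rests on single points at the gas-phase geometries and is set against the gas phase; energies are electronic, at B3LYP-D3(BJ)/def2-SVP, the barrier counted from the complex of the two partners; 0.5 kcal/mol or less counts as about the same.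

For this step the calculation gives a barrier of 4.0 kcal/mol in the gas phase.

In the conductor-like model acetonitrile raises the barrier by 0.1 kcal/mol and toluene raises it by 0.1 kcal/mol: both count as about the same as in the gas phase.

In SMD acetonitrile raises the barrier by 0.1 kcal/mol and toluene leaves it unchanged to the tenth of a kcal/mol: both count as about the same as in the gas phase.

Which of the two continuum models is used, the conductor-like one or SMD, moves the barrier by no more than 0.5 kcal/mol for either solvent.

By charge is meant the IAO charge.

The labelled atoms are C1, the carbon of the triple bond; N2, the central nitrogen; N5, the end nitrogen; C6, the substituted carbon of the double bond; and C9, its methylene end: at them C1-C9 and N5-C6 form, C1-N2 drops to a double bond and C9-C6 drops to a single bond.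

The labelled atoms bear 0.16 e less charge, whatever its sign, at the transition state than at the reactant end of the path.

In every 100 steps computed alike whose labelled atoms bear over 0.10 e less charge, signs aside, at the transition state, acetonitrile in the conductor-like model lowers the barrier in 31, raises it in 33 and leaves it about the same in 36: this step belongs to the 36 with about the same barrier; in SMD acetonitrile leaves this step's barrier about the same.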